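In `Clc1ccccc1[C@@H:11]1[CH:3]=[CH:6][CH2:1][CH:10]=[CH:4]1>>Clc1ccccc1-[c:11]1[cH:3][cH:6][cH:1][cH:10][cH:4]1.[H][H]`, the bond H11-H1 has to form, and the bonds H11-C11 and C1-H1 have to break. Both departing hydrogens stand on the same six-membered ring, H11 on C11 and H1 on C1, and C11 also carries the chlorinated ring, whose bonds stay out of the change. Between C11 and C1 stand C3 and C6 on one side, C4 and C10 on the other. On the left, C3-C6 and C10-C4 are drawn as double bonds; on the right, the same six carbons form an arene ring. As drawn, from left to right, this step is a loss of dihydrogen from a cyclohexa-1,4-diene to an arene.

The saddle point of this step and the minima on both sides were optimised at B3LYP-D3(BJ)/def2-SVP, and each further level below is a single point on those geometries. How high is the barrier at that level, how far does the number differ at the others, and what does each give for the reaction energy? Barriers are counted from the reactant at its lowest located minimum; unless something else is named they are given in electronic energy, in the gas phase, at B3LYP-D3(BJ)/def2-SVP. For the departure of H11 and H1 as one molecule, the calculation gives a barrier in electronic energy above the reactant at its lowest located minimum at B3LYP-D3(BJ)/def2-SVP in the gas phase that comes to 45.9 kcal/mol. Between the two sides of the drawn reaction it has a reaction energy of -3.3 kcal/mol in electronic energy between the separate, relaxed molecules of the two sides at B3LYP-D3(BJ)/def2-SVP in the gas phase.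

What does a change of basis set alone do to these values? Two further basis sets carry the same functional. With the first, the step has a barrier in electronic energy above the reactant at its lowest located minimum at B3LYP-D3(BJ)/6-31G(d)//B3LYP-D3(BJ)/def2-SVP in the gas phase that comes to 48.4 kcal/mol, alongside a reaction energy of -4.3 kcal/mol in electronic energy between the separate, relaxed molecules of the two sides at B3LYP-D3(BJ)/6-31G(d)//B3LYP-D3(BJ)/def2-SVP in the gas phase. On the barrier alone, going from B3LYP-D3(BJ)/def2-SVP to B3LYP-D3(BJ)/6-31G(d)//B3LYP-D3(BJ)/def2-SVP, in electronic energy in the gas phase, raises the barrier, counted from the reactant at its lowest located minimum, by 2.5 kcal/mol. The second basis set yields a barrier in electronic energy above the reactant at its lowest located minimum at B3LYP-D3(BJ)/def2-TZVP//B3LYP-D3(BJ)/def2-SVP in the gas phase that comes to 46.3 kcal/mol, alongside a reaction energy of -5.3 kcal/mol in electronic energy between the separate, relaxed molecules of the two sides at B3LYP-D3(BJ)/def2-TZVP//B3LYP-D3(BJ)/def2-SVP in the gas phase. For this pair of levels, going from B3LYP-D3(BJ)/def2-SVP to B3LYP-D3(BJ)/def2-TZVP//B3LYP-D3(BJ)/def2-SVP, in electronic energy in the gas phase, moves the barrier, counted from the reactant at its lowest located minimum, by 0.3 kcal/mol, which counts as about the same.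

Then comes a change of functional, with the basis set of the geometry kept. This step now has a barrier in electronic energy above the reactant at its lowest located minimum at PBE0-D3(BJ)/def2-SVP//B3LYP-D3(BJ)/def2-SVP in the gas phase that comes to 45.8 kcal/mol, alongside a reaction energy of 1.4 kcal/mol in electronic energy between the separate, relaxed molecules of the two sides at PBE0-D3(BJ)/def2-SVP//B3LYP-D3(BJ)/def2-SVP in the gas phase. Here going from B3LYP-D3(BJ)/def2-SVP to PBE0-D3(BJ)/def2-SVP//B3LYP-D3(BJ)/def2-SVP, in electronic energy in the gas phase, moves the barrier, counted from the reactant at its lowest located minimum, by 0.1 kcal/mol, which counts as about the same.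

Two levels remain, and they differ from the geometry's own in both functional and basis set. One of them returns a barrier in electronic energy above the reactant at its lowest located minimum at ωB97M-V/def2-TZVP//B3LYP-D3(BJ)/def2-SVP in the gas phase that comes to 49.4 kcal/mol, alongside a reaction energy of -0.2 kcal/mol in electronic energy between the separate, relaxed molecules of the two sides at ωB97M-V/def2-TZVP//B3LYP-D3(BJ)/def2-SVP in the gas phase. In this case, going from B3LYP-D3(BJ)/def2-SVP to ωB97M-V/def2-TZVP//B3LYP-D3(BJ)/def2-SVP, in electronic energy in the gas phase, raises the barrier, counted from the reactant at its lowest located minimum, by 3.4 kcal/mol. The other returns a barrier in electronic energy above the reactant at its lowest located minimum at ωB97X-D/def2-TZVP//B3LYP-D3(BJ)/def2-SVP in the gas phase that comes to 51.2 kcal/mol, alongside a reaction energy of 0.0 kcal/mol in electronic energy between the separate, relaxed molecules of the two sides at ωB97X-D/def2-TZVP//B3LYP-D3(BJ)/def2-SVP in the gas phase. Its shift closes the series: going from B3LYP-D3(BJ)/def2-SVP to ωB97X-D/def2-TZVP//B3LYP-D3(BJ)/def2-SVP, in electronic energy in the gas phase, raises the barrier, counted from the reactant at its lowest located minimum, by 5.3 kcal/mol.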